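Vinyl member: `C=C/[CH:8]=[N+:9](/C)[O-:6].C[C:4](C=O)=[CH2:3]>>C=C[C@@H:8]1[N:9](C)[O:6][C@@:4](C)(C=O)[CH2:3]1`. Ethyl member: `CC/[CH:8]=[N+:9](/C)[O-:6].C[C:4](C=O)=[CH2:3]>>CC[C@@H:8]1[N:9](C)[O:6][C@@:4](C)(C=O)[CH2:3]1`. The two reactions shown share their class: either one, taken from left to right as drawn, is a 1,3-dipolar cycloaddition of a nitrone to an alkene.

Same in both: the alkene `[CH2:3]=[C:4](C)C=O`, whose C3 is the terminal methylene carbon and whose C4 carries a methyl group and a formyl group. Same too is the nitrone unit of the partner: C8 is double-bonded to N9, N9 carries a methyl group and the positive formal charge, and O6 on N9 carries the negative one. So the left-hand side of each reaction holds two molecules, a nitrone and this alkene. The right-hand side holds one molecule, with a five-membered ring of C8, N9, O6, C4 and C3. That ring has two bonds the left-hand side does not have: C8-C3 is a new bond, and O6-C4 is a new bond. C8-N9 drops to a single bond, C3-C4 drops to a single bond, and both formal charges are gone. The one group that is changed is the group on C8: a vinyl group in the vinyl member, an ethyl group in the ethyl member. On the left-hand side it sits on C8, the nitrone carbon. On the right-hand side it sits on C8 as a ring carbon bonded to N9 and C3. In both members and on both sides, then, it stands directly on an atom whose bonds change.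

Two reaction energies within 1.0 kcal/mol of each other are too close to call; otherwise the more negative one is named as the lower; for both members the reaction energy is taken between the separate, relaxed molecules of the two sides, right-hand side less left-hand side; reactants and products keep their gas-phase structures, and the solvent model is applied to these in a single-point calculation; the four reaction energies are electronic energies, computed at B3LYP-D3(BJ)/def2-SVP. The vinyl member has a reaction energy of -20.3 kcal/mol in the gas phase, the ethyl member one of -26.1 kcal/mol; the ethyl member's reaction energy is the lower of the two, by 5.8 kcal/mol. In a conductor-like polarizable continuum model of acetonitrile, -15.1 kcal/mol is computed as the reaction energy of the vinyl member, -21.6 kcal/mol as that of the ethyl member; the difference comes to 6.5 kcal/mol, and the lower value belongs to the ethyl member. Subtracting the vinyl member's reaction energy from the ethyl member's gives the energy of a formal exchange: the ethyl member's reaction forwards, the vinyl member's backwards. The shifts from the gas phase to the conductor-like model of acetonitrile are +5.2 kcal/mol (the vinyl member) and +4.5 kcal/mol (the ethyl member); the difference between the two changes by 0.7 kcal/mol, from -5.8 kcal/mol to -6.5 kcal/mol. In this class, where 542 pairs of 654 reactions are counted, signs aside, the median is 4.0 kcal/mol for a reaction energy's shift and 0.7 kcal/mol for a difference's change, and 1.4 kcal/mol bounds the change in eight pairs out of ten; 389 pairs can be ranked in the gas phase, and in the conductor-like model of acetonitrile the ranking is unchanged in 333, reversed in none and lost, as too close, in 56; the pairs counted for the class include this pair. For one more pair from the class, no correction is applied: the difference in the gas phase is taken over in the conductor-like model of acetonitrile, and eight times out of ten that misses by 1.4 kcal/mol or less; in 333 of the 389 ranked pairs the lower member stays the same; a difference changes by 0.7 kcal/mol in the median, a reaction energy on its own shifts by 4.0 kcal/mol: at least twice as much; the 1.4 kcal/mol reflects how the differences scatter, not how accurate the continuum model is. In this pair the difference changes by 0.7 kcal/mol, within the rule's 1.4 kcal/mol; the ethyl member stays the lower member, in the gas phase and in the conductor-like model of acetonitrile.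

How often such an estimate holds was counted on some computed cases of the class; for further cases it may hold less often.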